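Look at what the forecaster had in front of it: the two structures, the bonds that change, and no number from any calculation. You get the same view: `CS(=O)(=O)n1[cH:3][cH:4][cH:8][cH:7]1.CC/[CH:2]=[N:9]/C>>CC[C@@H:2]1[C@H:3]2N(S(C)(=O)=O)[C@H:7]([CH:8]=[CH:4]2)[N:9]1C`. As drawn, from left to right, this step is a hetero-Diels-Alder reaction of a diene with a heterodienophile. Partner A is `CS(=O)(=O)n1[cH:3][cH:4][cH:8][cH:7]1`, which bears C3, C4, C7 and C8, and partner B is `CC/[CH:2]=[N:9]/C`, which bears C2 and N9.

What can you read off the drawing? The ring nitrogen of partner A carries a methylsulfonyl group, and it has C3 and C7 as neighbours. Partner B has an ethyl group on C2 and a methyl group on N9. Two bonds form, C3-C2 and C7-N9. C2-N9 drops to a single bond. C3-C4 and C8-C7 each drop to a single bond, and C4-C8 rises to a double bond. The ring nitrogen ends up as a one-atom bridge between C3 and C7.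

What would you reason from that alone? The forecaster reasoned that partner A would have to give up the stabilisation of its ring, and that the sulfonyl group would ease that only in part. It judged partner B a weak partner too, with only a methyl group on its nitrogen. The forecaster concluded that the step would be costly, with neither partner activated.

And the look of the transition state? The forecaster reasoned that the product would lie close to the reactants in energy or slightly above them. It concluded that the transition state should sit late, with both forming bonds fairly short.

What about the two new bonds? The forecaster pictured C2 as the electrophilic end and C3 as the nucleophilic end, and it expected N9 to be less eager to bond. It expected C3-C2 to be the more advanced bond, and it expected C7-N9 to stay appreciably longer.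

Now you can open the calculation. The level is ωB97M-V/def2-TZVP//B3LYP-D3(BJ)/def2-SVP in the gas phase, the energies are given in electronic energy and a barrier is counted from the separated molecules, unless something else is named. The path has a single stage. How high is the climb? The calculation offers a 32.4 kcal/mol barrier in electronic energy above the separated molecules at B3LYP-D3(BJ)/def2-SVP in the gas phase. Next stands a 36.8 kcal/mol barrier in electronic energy above the separated molecules at ωB97M-V/def2-TZVP//B3LYP-D3(BJ)/def2-SVP in the gas phase. The blind forecast of 33.0 kcal/mol for the barrier in electronic energy above the separated molecules at ωB97M-V/def2-TZVP//B3LYP-D3(BJ)/def2-SVP in the gas phase lies 3.8 kcal/mol under the calculated value. The step itself comes with a reaction energy of 2.5 kcal/mol in electronic energy between the separate, relaxed molecules of the two sides at ωB97M-V/def2-TZVP//B3LYP-D3(BJ)/def2-SVP in the gas phase.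

What does it cost to bend the two molecules into shape? The electronic distortion energy of partner A at B3LYP-D3(BJ)/def2-SVP in the gas phase, 31.0 kcal/mol, is larger than that of partner B, 24.5 kcal/mol. Beside those stands an electronic interaction energy of -23.0 kcal/mol between the two distorted partners at the transition state at B3LYP-D3(BJ)/def2-SVP in the gas phase. And the frontier orbitals? The gap from the HOMO of partner A to the LUMO of partner B at B3LYP-D3(BJ)/def2-SVP, 6.5 eV, and the gap from the HOMO of partner B to the LUMO of partner A at B3LYP-D3(BJ)/def2-SVP, 6.5 eV, are about the same.

Now take the saddle point itself, one new bond at a time. The optimised structure has C3-C2 at 1.92 Å at the transition state. The forecast of 2.12 Å for C3-C2 is 0.20 Å longer than the calculated value. The other new bond comes in with C7-N9 at 2.15 Å. The forecast of 2.40 Å for C7-N9 is 0.25 Å longer than the calculated value. For scale, the path ends with C3-C2 at 1.57 Å at the product end of the path and C7-N9 at 1.47 Å.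

How far have the bonds come? By bond order is meant the Wiberg bond order in the IAO basis, by charge the IAO charge, at B3LYP-D3(BJ)/def2-SVP. The calculation finds a C3-C2 bond order of 0.56 at the transition state and a C7-N9 bond order of 0.40. Inside the ring of partner A you see a C4-C8 bond order of 1.62, a C3-C4 bond order of 1.19 and a C8-C7 bond order of 1.26. What has happened to the charge? Partner A has given up 0.16 e of charge at the transition state, and partner B has taken up 0.16 e of charge at the transition state. Put the bond orders on a scale from one end of the path to the other. C3-C2 stands at 59% of its change in bond order at the transition state, and C7-N9 stands at 41% of its change in bond order. The two forming bonds have made 50% of their change in bond order on average. The blind forecast that the transition state would be late does not hold: the transition state is central.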